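`C/[N+:2]([O-:4])=[CH:7]/C1CC1.N#CC[N:9]=[CH2:8]`

Start with the ring, and take nothing about it on trust. Five atoms belong to it: N2, O4, C8, N9 and C7. Read them off the drawn reaction, `C/[N+:2]([O-:4])=[CH:7]/C1CC1.N#CC[N:9]=[CH2:8]>>C[N:2]1[O:4][CH2:8][N:9](CC#N)[C@H:7]1C1CC1`. As drawn, from left to right, this step is a 1,3-dipolar cycloaddition of a nitrone to an imine.

Check the left side atom by atom. In `C/[N+:2]([O-:4])=[CH:7]/C1CC1`, N2 carries a methyl group and the positive formal charge, O4 is bonded to N2 and carries the negative formal charge, and C7 is joined to N2 by a double bond and bears the cyclopropyl group. In `N#CC[N:9]=[CH2:8]`, C8 is a methylene end joined to N9 by a double bond, and N9 carries the cyanomethyl group. Now check the right side, `C[N:2]1[O:4][CH2:8][N:9](CC#N)[C@H:7]1C1CC1`. There N2 is bonded to O4, O4 to C8, C8 to N9, N9 to C7 and C7 back to N2, so the ring is closed.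

Two bonds form, C7-N9 and O4-C8. C7-N2 drops to a single bond. N9-C8 drops to a single bond as well. N2 keeps its methyl group, N9 keeps the cyanomethyl group and C7 keeps the cyclopropyl group, and the formal charges on N2 and O4 are gone from the drawing. In the calculation the transition state is exo: the cyanomethyl group on N9 points away from N2.

Every number needs its terms fixed. Here the level is B3LYP-D3(BJ)/def2-SVP in the gas phase, the energies are given in electronic energy and a barrier is counted from the complex of the two partners, unless something else is named. Further, bond orders are Wiberg bond orders in the IAO basis and charges are IAO charges.

Look at C7 and N9, then at O4 and C8: how far apart do they stand near the start of the stretch, and at what energy? Once 3% of the stretch of the path in which the bonds change lies behind, the electronic energy at B3LYP-D3(BJ)/def2-SVP in the gas phase has come to 5.5 kcal/mol above the complex of the two partners; C7-N9 measures 2.75 Å (bond order 0.04), O4-C8 measures 2.37 Å (0.11).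

Where does the transition state lie? The transition state comes at 56% of the stretch of the path in which the bonds change. And how high does it stand? The calculation gives a barrier of 19.8 kcal/mol in electronic energy above the complex of the two partners at B3LYP-D3(BJ)/def2-SVP in the gas phase. Beside it stands a barrier of 20.6 kcal/mol in electronic energy above the complex of the two partners at ωB97M-V/def2-TZVP//B3LYP-D3(BJ)/def2-SVP in the gas phase.

How far have the bond changes come at that point, taken as a whole? Judged by how far the bond changes have come at the transition state, 45% on average (under 40% early, over 60% late), the transition state is central; the per cent of the stretch says where it lies on the way, which is another measure. Along the path the bonds change in one stage.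

Now return to C7-N9 and O4-C8: what lengths and bond orders do they show near the close of the stretch, and at what energy? Once 99% of the stretch of the path in which the bonds change lies behind, the electronic energy at B3LYP-D3(BJ)/def2-SVP in the gas phase has come to 5.4 kcal/mol below the complex of the two partners; C7-N9 measures 1.62 Å (bond order 0.87), O4-C8 measures 1.45 Å (0.94).

At 99% of that stretch the path is not yet at its end: the energy there lies 6.4 kcal/mol above the minimum at the product end of the path. The step as a whole carries a -11.8 kcal/mol reaction energy in electronic energy between the minima at the two ends of the path at B3LYP-D3(BJ)/def2-SVP in the gas phase.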